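Here is the reaction as I have it: `C[C:7]#[CH:1].c1cncc([S:2][OH:9])c1>>C[C:7](=[CH2:1])[S@@:2](c1cccnc1)=[O:9]`. Two bonds form, C1-H9 and C7-S2. O9-H9 breaks. H9 leaves O9 and lands on C1. S2 bonds to C7. C1-C7 is drawn triple on the left and double on the right, and S2-O9 is drawn single on the left and double on the right.

The step drawn here, read from left to right, is a syn addition of a sulfenic acid to an alkyne over five centres, giving the vinyl sulfoxide.

Partner A is `[CH:1]#[C:7]C`, which bears C1 and C7, and partner B is `[OH:9][S:2]c1cccnc1`, which bears S2, H9 and O9. In partner A, C7 carries a methyl group and C1 carries one hydrogen of its own. Partner B carries a six-membered ring with one nitrogen. That ring sits on S2 on both sides of the arrow. So the two alkyne carbons split the work: one takes the hydrogen, the other takes the sulfur.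

Three things are open. How long are the three bonds at the saddle point? Does the hydrogen move with the sulfur? Which partner gives electrons?

I take the geometry now. The optimised saddle point has lengths of 1.38 Å for C1-H9 and 2.45 Å for C7-S2 and 1.21 Å for O9-H9 at the transition state. On the start side I note O9-H9 measuring 0.98 Å at the reactant end of the path. On the finish side I note C1-H9 measuring 1.09 Å at the product end of the path and C7-S2 measuring 1.84 Å.

Lengths alone leave me without a common scale, so I need bond orders. Charges are IAO charges and bond orders are Wiberg bond orders in the IAO basis, at B3LYP-D3(BJ)/def2-SVP. How far has each bond come? C1-H9 has covered 43% of the way to its product bond order at the transition state. C7-S2 has covered 38% of the way to its product bond order. O9-H9 has covered 44% of the way to its product bond order. I settle the position next: the three forming and breaking bonds have made 42% of their change in bond order on average, and the transition state is central.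

Now the motion itself. The saddle point has a single imaginary frequency of 1159i cm-1. Of the stretching of the three forming and breaking bonds in the imaginary mode, O9-H9 makes up 50%. Of the stretching of the three forming and breaking bonds in the imaginary mode, C1-H9 makes up 49%. Of the stretching of the three forming and breaking bonds in the imaginary mode, C7-S2 makes up 0%. Next I follow the whole path. The path has a single stage, and along the path O9-H9 and C1-H9 change together.

On to the electrons. I count the partners as wholes: partner B has given up 0.07 e of charge at the transition state, and partner A has taken up 0.07 e of charge at the transition state. Then I check the sulfur atom alone. The path starts with S2 with a charge of 0.41 e at the reactant end of the path, and the saddle point has S2 with a charge of 0.63 e at the transition state.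

Energies come last. Here the level is ωB97M-V/def2-TZVP//B3LYP-D3(BJ)/def2-SVP in the gas phase, energies are told in electronic energy and a barrier is measured from the separated molecules, save where something else is named. What does it cost to bend each partner into shape? The electronic distortion energy of partner B at B3LYP-D3(BJ)/def2-SVP in the gas phase, 24.3 kcal/mol, is larger than that of partner A, 17.4 kcal/mol. What comes back when the bent partners meet? The calculation puts an electronic interaction energy of -34.7 kcal/mol between the two distorted partners at the transition state at B3LYP-D3(BJ)/def2-SVP in the gas phase against that cost.

How high is the climb? The step has a 13.0 kcal/mol barrier at ωB97M-V/def2-TZVP//B3LYP-D3(BJ)/def2-SVP in the gas phase, in electronic energy, above the separated molecules. Where does the step end? It ends with a reaction energy of -29.2 kcal/mol at ωB97M-V/def2-TZVP//B3LYP-D3(BJ)/def2-SVP in the gas phase, in electronic energy, between the separate, relaxed molecules of the two sides.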